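What bonds change in this allylic selenoxide, and what becomes of its barrier?

Begin with the groups that sit at the reacting atoms in the drawing: `C[Se@@:1](=[O:9])[CH2:5]/[CH:3]=[CH:4]/c1ccncc1>>C[Se:1][O:9][C@@H:4](c1ccncc1)[CH:3]=[CH2:5]`. The step drawn here, read from left to right, is a [2,3]-sigmatropic rearrangement of an allylic sulfoxide or selenoxide (the Mislow-Evans type). On the left, Se1 carries a methyl group, a double bond to O9 and a single bond to the methylene carbon C5. C5 is joined to C3, C3 is double-bonded to C4, and C4 bears a hydrogen and a pyridine ring, attached through the ring carbon opposite the nitrogen. The drawing marks Se1 as a stereocentre and the carbon-carbon double bond as trans. On the right, O9 bridges Se1 and C4, selenium bears the methyl group, and C4 is the stereocentre, with a hydrogen, the pyridine ring and a vinyl group made of C3 and C5. C5-Se1 breaks. C4-O9 forms. Se1-O9 drops to a single bond. C4-C3 drops to a single bond, and C3-C5 rises to a double bond. At the saddle point, Se1, O9, C4, C3 and C5 form a ring of five atoms.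

Every barrier is taken from the reactant at its lowest located minimum; every barrier here is an electronic energy at B3LYP-D3(BJ)/def2-SVP; a solvent model enters by single points alone, on the geometries optimised in the gas phase. This step has a barrier of 8.4 kcal/mol in the gas phase and one of 11.7 kcal/mol in a conductor-like polarizable continuum model of acetonitrile: the change of medium shifts the barrier by +3.3 kcal/mol. Among the steps counted for the class, 157 in all, the median of the shifts is +2.8 kcal/mol, and +1.9 kcal/mol to +3.4 kcal/mol is the span of eight in ten; this step belongs to those counted and lies within that span. Should a further step of the class come up, the barrier in the gas phase plus 2.8 kcal/mol serves as the estimate of the one in the conductor-like model of acetonitrile, in most cases within 0.9 kcal/mol, the span's greatest distance from the median; that margin is on the change of medium alone. For the step at hand, 8.4 kcal/mol plus 2.8 kcal/mol gives 11.2 kcal/mol, and the calculation in the conductor-like model of acetonitrile has 11.7 kcal/mol; the two lie 0.5 kcal/mol apart, inside the margin; without the 2.8 kcal/mol of the rule the gap is 3.3 kcal/mol.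

How often such an estimate holds was counted on some computed cases of the class; for further cases it may hold less often.

With the geometries unchanged, a better level, ωB97M-V/def2-TZVP, gives this step a gas-phase barrier of 16.6 kcal/mol.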